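The forecaster thought this step strange on first sight. I look at what it saw: `C[C:1](C)=[CH:6][CH:5](C)O.[O:3]=[CH2:2]>>C[C:1](C)([CH:6]1[O:3][CH2:2]1)[CH:5](C)O`. Partner A is `C[C:1](C)=[CH:6][CH:5](C)O`, which bears C1, C5 and C6, and partner B is `[CH2:2]=[O:3]`, which bears C2 and O3. I read the drawing atom by atom. C1 carries two methyl groups and shares a double bond with C6. C6 carries C5, and C5 carries a methyl group and a hydroxyl group. Partner B is one carbon doubly bonded to one oxygen. Now the changes. C6-C2 forms. C6-O3 forms. C6-C5 breaks. C1-C5 forms. C1-C6 drops to a single bond. C2-O3 drops to a single bond. The product holds a three-membered ring with one oxygen in it.

Now the reasoning from the structures. The forecaster reasoned that C6 would attack C2 and leave positive charge on C1. That charge should invite C5 to shift onto C1. The forecaster reasoned that O3 would then close the ring on C6. The forecaster argued that ring closure, carbon-carbon cleavage and a weak carbonyl partner would all have to be paid for in one go. It concluded that the barrier should carry that whole bill. The forecaster reasoned that C6-C2 should be the most developed bond at the transition state. It reasoned that C1-C5 should trail it slightly. The forecaster guessed a length for each of these two. It pictured a transition state that would sit midway along the path.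

Now I turn to the calculation and take the geometry one bond at a time. I start with the bond from C1 to C5. The optimised structure has C1-C5 measuring 2.12 Å at the transition state; the forecast of 2.10 Å for C1-C5 came out 0.02 Å too short, which counts as a hit. I move to the bond between the two partners at C2. The saddle point holds C6-C2 measuring 1.55 Å. The forecast of 2.05 Å for C6-C2 came out 0.50 Å too long. The end of the path has C6-C2 measuring 1.47 Å at the product end of the path. Two bonds remain. The saddle point shows C6-O3 measuring 2.16 Å at the transition state and C6-C5 measuring 1.87 Å.

Lengths are one thing. I want to know how far each bond has come. The charges are IAO charges and the bond orders are of Wiberg's kind, in the IAO basis, at B3LYP-D3(BJ)/def2-SVP. C6-C2 has covered 91% of the way to its product bond order at the transition state, and C6-C5 has covered 49% of the way to its product bond order. I put the other two beside them. C1-C5 has covered 33% of the way to its product bond order, and C6-O3 has covered 23% of the way to its product bond order. C1-C5 trails C6-C2 by more than the forecaster guessed. On average the four forming and breaking bonds stand at 49% of their change in bond order. The blind forecast that the transition state would be central holds: the transition state is central.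

Now the motion across the saddle point. It comes with a single imaginary frequency of 505i cm-1. Which bonds carry that mode? Of the stretching of the four forming and breaking bonds in the imaginary mode, C6-C5 makes up 58%, and of the stretching of the four forming and breaking bonds in the imaginary mode, C6-O3 makes up 30%.

Next the electrons. Partner A has given up 0.56 e of charge at the transition state, and partner B has taken up 0.56 e of charge at the transition state. I check one atom of partner B. O3 shows a charge of -0.36 e on O3 at the reactant end of the path and then a charge of -0.68 e on O3 at the transition state. I compare the frontier orbitals of the two partners. The gap from the HOMO of partner A to the LUMO of partner B at B3LYP-D3(BJ)/def2-SVP, 5.3 eV, is smaller than the gap from the HOMO of partner B to the LUMO of partner A at B3LYP-D3(BJ)/def2-SVP, 7.5 eV.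

I left the energy for the end. Barriers are counted from the complex of the two partners; unless something else is named they are given in electronic energy, in the gas phase, at M06-2X/def2-TZVP//B3LYP-D3(BJ)/def2-SVP. The partners must distort to reach the saddle point. The electronic distortion energy of partner A at B3LYP-D3(BJ)/def2-SVP in the gas phase, 85.2 kcal/mol, is larger than that of partner B, 27.0 kcal/mol. I write the balance next. The 85.2 kcal/mol of electronic energy to distort partner A, the 27.0 kcal/mol of electronic energy to distort partner B and the electronic interaction energy of -45.7 kcal/mol between them add up to the barrier of 66.5 kcal/mol in electronic energy above the separated molecules at B3LYP-D3(BJ)/def2-SVP in the gas phase. The step has a reaction energy in electronic energy between the minima at the two ends of the path at M06-2X/def2-TZVP//B3LYP-D3(BJ)/def2-SVP in the gas phase that comes to -7.8 kcal/mol. Last comes the climb itself: a barrier of 71.3 kcal/mol in electronic energy above the complex of the two partners at M06-2X/def2-TZVP//B3LYP-D3(BJ)/def2-SVP in the gas phase. The blind forecast of 55.0 kcal/mol for the barrier in electronic energy above the complex of the two partners at M06-2X/def2-TZVP//B3LYP-D3(BJ)/def2-SVP in the gas phase came out 16.3 kcal/mol too low.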